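Start with the groups on and next to the reacting atoms in `COC(=O)[C:6]1=[CH:2][C@H:8]2C[C@@H](C(N)=O)[C@@H:3]1[O:7][C:5]2=O>>COC(=O)[C:6]1=[CH:3][C@H](C(N)=O)C[CH:8]=[CH:2]1.O=[C:5]=[O:7]`: C6 carries a methyl ester group and is bonded directly to C3, C3 bears O7 and one hydrogen, C8 bears C5 and one hydrogen, and the unlabelled ring carbon next to C3 carries a carboxamide group.

As drawn, from left to right, this step is a retro-Diels-Alder loss of carbon dioxide from the bicyclic adduct of a 2-pyrone and an alkene.

The left side is one molecule, with C3 and C8 as its two bridgeheads. Three links of two atoms each join them: C6 with C2, O7 with C5, and the carboxamide-bearing carbon with a methylene, which is the atom bonded to C8. Each pair of links makes a six-membered ring. C5 also carries a carbonyl oxygen, and the link through O7 and C5 is a ring ester. A double bond joins C2 and C6.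

The right side has two molecules. One is a six-membered carbon ring with two double bonds, one between C3 and C6 and one between C2 and C8. The other is carbon dioxide, made up of C5, O7 and the carbonyl oxygen of C5.

C8-C5 breaks. C3-O7 breaks. No new bond joins two atoms that stand apart on the left. C8-C2 rises to a double bond, and C6-C3 rises to a double bond. C2-C6 drops to a single bond. O7-C5 rises to a double bond. C3 and C8 are stereocentres on the left; on the right each is a ring alkene carbon with one hydrogen.

All energies are electronic energies in the gas phase; a reaction energy is the difference between the separate, relaxed molecules of the two sides; the geometries come from B3LYP-D3(BJ)/def2-SVP and stay the same at both levels.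

For this step the calculation gives a reaction energy of -1.8 kcal/mol at B3LYP-D3(BJ)/def2-SVP and of -8.7 kcal/mol at B3LYP-D3(BJ)/def2-TZVP: the reaction energy shifts by -6.9 kcal/mol.

In this class, with 384 steps counted, the median shift is -6.7 kcal/mol and eight of ten fall between -7.5 kcal/mol and -6.2 kcal/mol; this step, one of those counted, lies inside that span.

As to a further step of the class, the reaction energy at B3LYP-D3(BJ)/def2-TZVP is estimated as the one at B3LYP-D3(BJ)/def2-SVP less 6.7 kcal/mol, allowing 0.8 kcal/mol (how far that span reaches from its median); that margin is on the change of level alone.

Applied to this step, the rule turns -1.8 kcal/mol into -8.5 kcal/mol (less 6.7 kcal/mol), where B3LYP-D3(BJ)/def2-TZVP gives -8.7 kcal/mol; the two values lie 0.2 kcal/mol apart, inside the margin.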